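Question: along what path does the step `O=[C:7]=[N:6]C(O)O.[H][H]>>O=[CH:7][NH:6]C(O)O` run, how high is its barrier, and do its bonds change together or one after the other?

C7 is the central carbon of an isocyanate group: it bears the terminal oxygen by a double bond and N6 by a second double bond. N6 has no hydrogen as drawn and is joined on its other side to a carbon that bears two hydroxyl groups. The other partner, `[H][H]`, is a pair of hydrogen atoms, Ha and Hb, with a single bond between them. In the drawn product `O=[CH:7][NH:6]C(O)O`, Hb stands on C7, Ha stands on N6, and the oxygen stays on C7. Two bonds form, C7-Hb and N6-Ha. One bond breaks, Ha-Hb. N6-C7 drops to a single bond. The reacting atoms form a ring of four atoms at the transition state.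

From these structures one would expect a costly step. The forecaster reasoned that a four-centre exchange of bonds pays dearly because overlap is poor and the strong bond between the hydrogens must largely break before the new bonds mature. The forecaster mistakenly judged that the two hydroxyl groups on the neighbouring carbon would make N6 slightly more basic, when in fact they withdraw electrons inductively and make it less basic. On the forecaster's premise, the supposed gain in basicity should lower the cost somewhat and should leave the four-centre cost in place. The forecaster argued that C7 is the electrophilic end and N6 the basic end. That polarity should send Hb to C7 with hydride-like character and should pull Ha to N6 as a proton. Ha-Hb should therefore change before N6-Ha, and N6-Ha should form only once the hydrogen molecule is essentially broken. The transition state should sit midway between the two ends of the path. That delay in N6-Ha should give the path two stages.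

The path can now be followed. The level is B3LYP-D3(BJ)/def2-SVP in the gas phase and the energies are given in electronic energy, unless something else is named; a barrier is counted from the complex of the two partners. The bond orders are of Wiberg's kind, in the IAO basis. The three contacts to look at are C7-Hb, N6-Ha and Ha-Hb. In the calculation, at 7% of the stretch of the path in which the bonds change the electronic energy at B3LYP-D3(BJ)/def2-SVP in the gas phase is 28.7 kcal/mol above the complex of the two partners, with C7-Hb at 1.94 Å (bond order 0.04), N6-Ha at 1.86 Å (0.02), Ha-Hb at 0.77 Å (0.87).

Where does the transition state lie? The transition state comes at 57% of the stretch of the path in which the bonds change. The blind forecast that the transition state would be central holds: judged by how far the bond changes have come, the transition state is central. What do the same three contacts look like at the top of the path? At 57% of the stretch of the path in which the bonds change the electronic energy at B3LYP-D3(BJ)/def2-SVP in the gas phase is 59.5 kcal/mol above the complex of the two partners, with C7-Hb at 1.50 Å (bond order 0.37), N6-Ha at 1.39 Å (0.33), Ha-Hb at 1.01 Å (0.35).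

How high is that top? The climb comes out as a barrier of 59.5 kcal/mol in electronic energy above the complex of the two partners at B3LYP-D3(BJ)/def2-SVP in the gas phase. Beside it stands a barrier of 60.9 kcal/mol in electronic energy above the complex of the two partners at ωB97M-V/def2-TZVP//B3LYP-D3(BJ)/def2-SVP in the gas phase. For the height of the step, the blind forecast of 42.0 kcal/mol for the barrier in electronic energy above the complex of the two partners at B3LYP-D3(BJ)/def2-SVP in the gas phase came out 17.5 kcal/mol too low.

Do the bonds change together or one after the other? The calculation gives three marks for this: Ha-Hb reaches half of its change at 48% of the stretch of the path in which the bonds change; C7-Hb reaches half of its change at 62% of that stretch; N6-Ha reaches half of its change at 64% of that stretch. For the two new bonds, along the path C7-Hb and N6-Ha change together. The blind forecast that Ha-Hb would change before N6-Ha along the path has the numbers leaning in its favour: they put Ha-Hb ahead, though not by enough on every measure for a firm call. The shape of the path is a further matter: the forecast that the path would run in two stages does not hold: the path has a single stage.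

Past the transition state the same three contacts are again what there is to look at. At 96% of the stretch of the path in which the bonds change the electronic energy at B3LYP-D3(BJ)/def2-SVP in the gas phase is 15.8 kcal/mol above the complex of the two partners, with C7-Hb at 1.25 Å (bond order 0.81), N6-Ha at 1.05 Å (0.82), Ha-Hb at 1.49 Å (0.01). The point at 96% of that stretch is not the path's end: its energy stands 43.4 kcal/mol above the minimum at the product end of the path. The calculation gives a reaction energy of -27.6 kcal/mol in electronic energy between the minima at the two ends of the path at B3LYP-D3(BJ)/def2-SVP in the gas phase.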